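Given `FC(F)(F)[N:5]=[C:2]=[N:7]C(F)(F)F.[O:9]=[CH:10][OH:8]>>FC(F)(F)[NH:5]/[C:2](=[N:7]/C(F)(F)F)[O:9][CH:10]=[O:8]`, which bonds between the named atoms have to be made and broken, and what barrier does the calculation give for the step?

As drawn, from left to right, this step is an addition of a carboxylic acid to a carbodiimide over a ring of six, giving the O-acylisourea.

Two bonds form, N5-H8 and C2-O9, and one breaks, O8-H8. The carbodiimide `FC(F)(F)[N:5]=[C:2]=[N:7]C(F)(F)F` has C2 as its central carbon, double-bonded to N5 and to N7, and each of these two nitrogens bears a trifluoromethyl group. Formic acid `[O:9]=[CH:10][OH:8]` has two oxygens on C10: O9, the carbonyl oxygen, and O8, the hydroxyl oxygen that holds H8. C10 also bears a hydrogen of its own. O9 is the oxygen that becomes bonded to C2, and H8 passes from O8 to N5. N5-C2 drops to a single bond, and N5 in the product bears the former H8, its trifluoromethyl group and C2. In the acid part, O9-C10 drops to a single bond and C10-O8 rises to a double bond. The product `[O:8]=[CH:10][O:9]/[C:2](=[N:7]\C(F)(F)F)[NH:5]C(F)(F)F` has C2 bonded to N5, N7 and O9, with O9 linking C2 to C10.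

Every structure stays as optimised in the gas phase; a solvent model changes the energy alone; a barrier is counted from the separated molecules; one level serves throughout, B3LYP-D3(BJ)/def2-SVP, and the energies are electronic. For this step the calculation gives a barrier of 4.6 kcal/mol in a conductor-like polarizable continuum model of acetonitrile and of 5.3 kcal/mol in the SMD (solvation model based on density) continuum model of acetonitrile: the change of model shifts the barrier by +0.7 kcal/mol. With 69 steps of this class counted, this change of model moves the barrier by +0.8 kcal/mol in the median; +0.5 kcal/mol to +1.2 kcal/mol covers eight of ten steps; this step, itself not counted, lies within that span. When a further step of the class is taken up, to get the barrier in the SMD model of acetonitrile, add 0.8 kcal/mol to the one in the conductor-like model of acetonitrile, the margin being 0.4 kcal/mol, the farthest that the span runs from its median; no error of a continuum model is in that margin, only the spread of the shift. For the step at hand, 4.6 kcal/mol plus 0.8 kcal/mol gives 5.4 kcal/mol, while the SMD model of acetonitrile gives 5.3 kcal/mol, so that 0.1 kcal/mol lies between the two, inside the margin; had nothing been added, 0.7 kcal/mol would lie between the two.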